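`CC[N+:2](=[CH2:5])[O-:9].FC(F)(F)[N:1]=[CH2:4]`

The bonds to be made are C5-N1 and O9-C4, and a sceptic starts by checking that against the drawing itself: `CC[N+:2](=[CH2:5])[O-:9].FC(F)(F)[N:1]=[CH2:4]>>CC[N:2]1[CH2:5][N:1](C(F)(F)F)[CH2:4][O:9]1`. As drawn, from left to right, this step is a 1,3-dipolar cycloaddition of a nitrone to an imine. Take the partners one at a time and trust only what is drawn. In `CC[N+:2](=[CH2:5])[O-:9]` the ethyl group is on N2, O9 is attached to N2 as well, and C5 is a methylene end double-bonded to N2. In `FC(F)(F)[N:1]=[CH2:4]` the trifluoromethyl group is on N1, and C4 is the methylene end double-bonded to N1. Nothing in the drawing breaks outright, yet two double bonds are lost as such: C5-N2 drops to a single bond, and N1-C4 drops to a single bond. Now check the connections in `CC[N:2]1[CH2:5][N:1](C(F)(F)F)[CH2:4][O:9]1`: C5 links N2 to N1, C4 links N1 to O9, and O9 stays attached to N2. Count the atoms in that ring and the answer is five. The ethyl group stays on N2 and the trifluoromethyl group stays on N1, so neither substituent is among the atoms that make the new bonds.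

Any number needs its terms stated: what follows is electronic energy at B3LYP-D3(BJ)/def2-SVP in the gas phase wherever nothing else is named, with each barrier counted from the complex of the two partners. The path computed for this step runs through the exo saddle point, though the endo one is lower in energy. One more term: by bond order is meant the Wiberg bond order in the IAO basis. Now the atoms that matter: C5 and N1, O9 and C4. How long are C5-N1 and O9-C4 at a point on the climb? 24% into the stretch of the path in which the bonds change, the electronic energy at B3LYP-D3(BJ)/def2-SVP in the gas phase stands at 5.3 kcal/mol above the complex of the two partners; C5-N1 is 2.61 Å long (bond order 0.08), O9-C4 is 2.19 Å long (0.20).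

Where does the transition state lie? The transition state comes at 57% of the stretch of the path in which the bonds change. And how is that position to be graded, with C5-N1 and O9-C4 as the yardstick? Judged by how far the bond changes have come, the transition state is central. How high is the saddle point, and does the height depend on one method alone? The calculation finds a barrier in electronic energy above the complex of the two partners at B3LYP-D3(BJ)/def2-SVP in the gas phase that comes to 11.6 kcal/mol, and beside it stands a barrier in electronic energy above the complex of the two partners at ωB97M-V/def2-TZVP//B3LYP-D3(BJ)/def2-SVP in the gas phase that comes to 11.3 kcal/mol. The path runs in one stage.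

Beyond the saddle point, how long are C5-N1 and O9-C4? 96% into the stretch of the path in which the bonds change, the electronic energy at B3LYP-D3(BJ)/def2-SVP in the gas phase stands at 9.2 kcal/mol below the complex of the two partners; C5-N1 is 1.65 Å long (bond order 0.84), O9-C4 is 1.46 Å long (0.93). Mark this: the point at 96% of that stretch is not the path's end: its energy stands 8.3 kcal/mol above the minimum at the product end of the path. The calculation gives a -17.5 kcal/mol reaction energy in electronic energy between the minima at the two ends of the path at B3LYP-D3(BJ)/def2-SVP in the gas phase.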